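Which bonds have to be made and broken in `O[C:7](O)=[O:3].C/[CH:9]=[CH:1]\N>>C[CH:9]1[C:7](O)(O)[O:3][CH:1]1N`, and what margin do I keep on its barrier?

This step is classed by the bonds that change in it: a carbon-carbon bond forms, a carbon-oxygen bond forms, a carbon-carbon double bond becomes a single bond and a carbon-oxygen double bond becomes a single bond; the other members are steps that start from two molecules, taken from a public data set and computed anew, that share this pattern. In the steps of one class the same bonds change and the same ones share an atom; the members have at most 10 non-hydrogen atoms.

Two bonds have to be made here, C9-C7 and C1-O3, and neither of the old bonds is broken outright: C1-C9 drops to a single bond, and C7-O3 drops to a single bond. One molecule, `[O:3]=[C:7](O)O`, is carbonic acid. Its central carbon, C7, carries two hydroxyl groups and a double bond to O3, and O3 bears nothing else. The other molecule, `C/[CH:9]=[CH:1]\N`, is an alkene with an amino group at one end. C1 holds the amino group and one hydrogen, C9 holds a methyl group and one hydrogen, and the double bond joins these two carbons. The methyl-bearing carbon C9 joins C7, and the amino-bearing carbon C1 joins O3. At the saddle point C9, C7, O3 and C1 form a ring of four atoms. What is new in the product, `C[CH:9]1[CH:1](N)[O:3][C:7]1(O)O`, is a four-membered ring of three carbons and one oxygen, an oxetane, with O3 as the ring oxygen between C1 and C7.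

In this class two molecules meet at the saddle point; level, geometries and harmonic frequencies: B3LYP-D3(BJ)/def2-SVP, gas phase; both barriers count from the separated molecules. The zero-point energy is the vibrational energy left at absolute zero; the saddle point's share less the starting point's is added to the electronic barrier. This step's barrier goes from 35.1 kcal/mol in electronic energy to 35.8 kcal/mol with zero-point energy: by +0.7 kcal/mol. The class is counted over 181 steps: their median correction is +1.0 kcal/mol, and four in five of them fall between +0.1 kcal/mol and +2.0 kcal/mol; the step told here lies inside that range. With 1.0 kcal/mol added, the electronic barrier met the barrier with zero-point energy within 1.0 kcal/mol in at least four of five counted steps; the same serves for a further step of the class. 35.1 kcal/mol plus 1.0 kcal/mol makes 36.1 kcal/mol; computed: 35.8 kcal/mol; the gap, 0.3 kcal/mol, lies inside the margin.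

How often such an estimate holds was counted on some computed cases of the class; for further cases it may hold less often.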